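The diene `[CH2:1]=[CH:6]/[CH:3]=[CH:4]\Cl` carries chlorine on C4 and ends at the other side in the unsubstituted methylene carbon C1. Its partner `CO[C:8]1=[CH:7]CCC1=O` is a five-membered ring in which C8 bears a methoxy group and sits next to the ketone carbon, while C7 bears one hydrogen. C1-C8 forms and C4-C7 forms, and the reacting atoms make a ring of six atoms at an exo transition state. In the product C8 has four carbon or oxygen neighbours and no hydrogen.

How high should the climb be? The forecaster reasoned that making a carbon without hydrogen at C8 would cost energy on the way up. It reasoned that the methoxy group would blunt what the ketone does for the double bond, and that the chloro diene would be a poor electronic match for it. The forecaster expected a sluggish cycloaddition.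

How much energy should come out? The forecaster argued that trading two pi bonds for two sigma bonds should pay well. It thought that the quaternary carbon, the lost conjugation of both partners and the fused bicycle would take some of that back.

A convention comes before any number: barriers are counted from the separated molecules; unless something else is named they are given in electronic energy, in the gas phase, at ωB97M-V/def2-TZVP//B3LYP-D3(BJ)/def2-SVP. For this saddle point the calculation finds a barrier of 29.0 kcal/mol in electronic energy above the separated molecules at ωB97M-V/def2-TZVP//B3LYP-D3(BJ)/def2-SVP in the gas phase. On the height, the blind forecast of 25.0 kcal/mol for the barrier in electronic energy above the separated molecules at ωB97M-V/def2-TZVP//B3LYP-D3(BJ)/def2-SVP in the gas phase came out 4.0 kcal/mol too low. The blind forecast of -26.0 kcal/mol for the reaction energy in electronic energy between the separate, relaxed molecules of the two sides at ωB97M-V/def2-TZVP//B3LYP-D3(BJ)/def2-SVP in the gas phase came out 12.5 kcal/mol too high.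

From where else can the count begin? The two partners form a complex, and from it the same saddle point shows a barrier of 29.3 kcal/mol in electronic energy above the complex of the two partners at ωB97M-V/def2-TZVP//B3LYP-D3(BJ)/def2-SVP in the gas phase. At the geometry's own level, counted from the complex of the two partners the barrier in electronic energy at B3LYP-D3(BJ)/def2-SVP in the gas phase is 4.3 kcal/mol higher than counted from the separated molecules. The depth of the complex is no sharp number here: in a double-zeta basis close partners borrow each other's basis functions, and that lowers both the complex and the transition state by a few kcal/mol against the separated molecules.

What do the other levels make of the same geometries? On the geometries optimised at B3LYP-D3(BJ)/def2-SVP, the saddle point's and those of the minima on both sides, the barrier in electronic energy above the separated molecules in the gas phase comes to 19.0 kcal/mol at B3LYP-D3(BJ)/def2-SVP, 17.9 kcal/mol at PBE0-D3(BJ)/def2-SVP, 30.5 kcal/mol at ωB97X-D/def2-TZVP and 29.0 kcal/mol at ωB97M-V/def2-TZVP. One change of functional can be followed on its own: set against B3LYP-D3(BJ)/def2-SVP, PBE0-D3(BJ)/def2-SVP//B3LYP-D3(BJ)/def2-SVP lowers the barrier, counted from the separated molecules, by 1.1 kcal/mol, both in electronic energy in the gas phase. For the other, set against B3LYP-D3(BJ)/def2-SVP, ωB97X-D/def2-TZVP//B3LYP-D3(BJ)/def2-SVP raises the barrier, counted from the separated molecules, by 11.5 kcal/mol, both in electronic energy in the gas phase.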